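How high is the barrier when this substituted azine meets this alkyne, and what should I allow for on a next step of the same class?

Start with the drawing and with what sits on the reacting atoms: `CC(=O)c1ccc(-[c:8]2[n:6][n:1][cH:4][n:5][n:7]2)cc1.[CH:10]#[CH:2]>>CC(=O)c1ccc([C@:8]23[N:6]=[N:1][C@H:4]([N:5]=[N:7]2)[CH:2]=[CH:10]3)cc1`. The step drawn here, read from left to right, is a Diels-Alder reaction of an azine with an alkyne.

The azine is a six-membered ring of four nitrogens and two carbons, running C8, N6, N1, C4, N5, N7 round the ring. Its two carbons stand opposite each other, and both are reacting atoms. C8 bears a phenyl ring, and that phenyl ring carries an acetyl group para to C8. C4 bears one hydrogen. The alkyne is acetylene itself: C10 and C2 are joined by a triple bond, and each bears one hydrogen.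

The new bonds are C8-C10 and C4-C2, so the two alkyne carbons bridge the two opposite ring carbons. C8-N6, C8-N7, N1-C4 and N5-C4 each drop to a single bond, while N6-N1 and N7-N5 each rise to a double bond. C10-C2 stands as a double bond in the product. There, C8 and C4 are bridgeheads joined by three two-atom bridges. C8 now bears the phenyl ring, two nitrogens and C10, and C4 bears its hydrogen, two nitrogens and C2.

Barriers from the separated molecules, in electronic energy, in the gas phase, on geometries optimised at B3LYP-D3(BJ)/def2-SVP. Between B3LYP-D3(BJ)/def2-SVP and ωB97M-V/def2-TZVP this step's barrier moves by +3.1 kcal/mol: from 14.0 kcal/mol to 17.1 kcal/mol. The median move among 182 steps of its class computed alike is +4.5 kcal/mol; the middle eight tenths reach from +3.6 kcal/mol to +5.9 kcal/mol: this step lies under the lower end of that span. For a next step computed alike expect the barrier at ωB97M-V/def2-TZVP within 1.4 kcal/mol of its barrier at B3LYP-D3(BJ)/def2-SVP plus the class's median: in the class itself that held for eight of ten or more of the steps. The bare distance between this step's two barriers is 3.1 kcal/mol; once the median is added the distance is 1.4 kcal/mol (the sum: 18.5 kcal/mol): within the allowance; the allowance is the longer of the span's two sides from the median, so a step beyond the end nearer the median can still lie within the allowance. This step does not belong to the 182 steps counted.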